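Four bonds to hydrogen have to be made or broken in `O=[CH:8][CH3:7].CC(C)(N)[CH:6]=[CH2:4]>>O=[C:8]=[CH2:7].CC(C)(N)[CH2:6][CH3:4]`: C6-H8, C4-H7, C8-H8 and C7-H7. Steps of two public data sets, computed anew, with the same pattern of forming, breaking and order-changing bonds between the same elements make up its class.

What are the two molecules on the left? The one holding C8 and C7 is acetaldehyde, `[CH3:7][CH:8]=O`. C8 is the aldehyde carbon: it carries the doubly bonded oxygen, the hydrogen H8 and the methyl carbon C7. C7 carries H7 and two further hydrogens. The other molecule, `[CH2:4]=[CH:6]C(C)(C)N`, is an amine with a vinyl group. C6 is the inner carbon of that vinyl group; it carries one hydrogen and a carbon with no hydrogen on it, which bears two methyl groups and the amino group. C4 is the methylene end of the vinyl group.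

Which bonds to hydrogen break, and which form? C8-H8 breaks and C7-H7 breaks, both in acetaldehyde. H8 passes to C6, where the C6-H8 bond forms. H7 passes to C4, where the C4-H7 bond forms. All four changes belong to the same step.

What happens between the carbons? C7-C8 rises to a double bond, and C6-C4 drops to a single bond. The carbon-oxygen double bond stands as drawn on both sides, and so do the bonds of the amino group and the two methyl groups.

How are the reacting atoms arranged at the saddle point? C8, H8, C6, C4, H7 and C7 form a ring of six atoms there.

What is new on the right? `[CH2:7]=[C:8]=O` is ketene, with C8 now bearing the oxygen and C7 alone. `CCC(C)(C)N` is a saturated amine, with an ethyl group where the vinyl group stood.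

Geometries from B3LYP-D3(BJ)/def2-SVP; on them electronic energies in the gas phase, barriers from the separated molecules. The barrier of this step: 55.8 kcal/mol at B3LYP/def2-SVP; 49.8 kcal/mol at B3LYP-D3(BJ)/def2-SVP; the move, -6.0 kcal/mol. Of its class 71 steps are computed alike: for them that move has a median of -5.7 kcal/mol, and eight of ten lie between -6.9 kcal/mol and -4.7 kcal/mol: this step lies inside that span. The barrier at B3LYP/def2-SVP with the class's median added came within 1.2 kcal/mol of the barrier at B3LYP-D3(BJ)/def2-SVP in eight of ten or more of these steps: allow for as much on a next step of the class. This step's own sum, 50.1 kcal/mol, misses its barrier at B3LYP-D3(BJ)/def2-SVP by 0.3 kcal/mol: within the allowance; without the median added the miss is 6.0 kcal/mol; this step is itself among the 71 steps counted.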